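`O=[C:3]([CH:6]=[N+:4]=[N-:9])[CH2:5]CC1CCC1>>[N:9]#[N:4].O=[C:3]=[CH:6][CH2:5]CC1CCC1`

`O=[C:3]([CH:6]=[N+:4]=[N-:9])[CH2:5]CC(F)(F)F>>[N:9]#[N:4].O=[C:3]=[CH:6][CH2:5]CC(F)(F)F`

Each of the two reactions drawn here, read from left to right, is a Wolff rearrangement.

The single change between the two structures is the group at the end of the chain: a ring of four carbons in the cyclobutyl member, a carbon bearing three fluorines in the trifluoromethyl member. The rest of each molecule is drawn alike. Each starting molecule is a diazo ketone. Its carbonyl carbon C3 holds the oxygen, the diazo carbon C6 and the methylene carbon C5, and C6 carries a hydrogen and the nitrogen pair N4 and N9. In both members one bond forms and two break: C5-C6 forms, C5-C3 breaks and C6-N4 breaks. C3-C6 rises to a double bond, and N4-N9 rises to a triple bond. The changed group is bonded to an unlabelled methylene carbon, and that carbon is bonded to C5. This methylene keeps all its bonds, and it separates the group from C5. Each member gives dinitrogen and a ketene. In the ketene the oxygen stays on C3, C3 is doubly bonded to C6, and C6 holds the chain through C5, with the changed group still at its end.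

The geometries come from the gas phase for both media; the two barriers have the same kind of zero: the reactant at its lowest located minimum; at 1.0 kcal/mol or less a gap counts as too close to call; all barriers here are electronic energies from one level, B3LYP-D3(BJ)/def2-SVP.

In the gas phase the calculation gives 43.6 kcal/mol for the cyclobutyl member and 44.9 kcal/mol for the trifluoromethyl member; between the two lies a gap of 1.3 kcal/mol, the cyclobutyl member being the lower.

The cyclobutyl member comes to a barrier of 43.1 kcal/mol in a conductor-like polarizable continuum model of toluene, the trifluoromethyl member to one of 44.6 kcal/mol; the gap is 1.5 kcal/mol, and the lower barrier is the cyclobutyl member's.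

From the gas phase to the conductor-like model of toluene the cyclobutyl member's barrier moves by -0.5 kcal/mol and the trifluoromethyl member's by -0.3 kcal/mol; the gap between the two, counted as the trifluoromethyl member's barrier less the cyclobutyl member's, changes from +1.3 kcal/mol to +1.5 kcal/mol, by 0.2 kcal/mol.

Taking the counted pairs of the class together, 65 pairs of 69 reactions, a gap moves by 0.2 kcal/mol in the median where a barrier moves by 0.3 kcal/mol (sizes alone), and by 0.3 kcal/mol or less in eight pairs of ten; where the gap is called in the gas phase, in 24 pairs, the order holds in the conductor-like model of toluene in 23, turns in none and is too close to call in 1; the class's count takes in this pair too.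

As for a further pair of this class, the estimate of the gap in the conductor-like model of toluene is the gap in the gas phase, to within 0.3 kcal/mol in eight cases of ten; a single barrier moves further, though by less than twice as much: 0.3 kcal/mol in the median against 0.2 kcal/mol; what is counted is what the change of medium does to a pair's gap, not the error of the continuum model.

The gap of this pair moves by 0.2 kcal/mol, which lies within the 0.3 kcal/mol that covers eight cases of ten; the pair's order holds: the cyclobutyl member has the lower barrier in the gas phase and in the conductor-like model of toluene.

How often such an estimate holds was counted on some computed cases of the class; for further cases it may hold less often.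

On the same geometries the more reliable ωB97M-V/def2-TZVP gives gas-phase barriers of 33.4 kcal/mol for the cyclobutyl member and 34.8 kcal/mol for the trifluoromethyl member.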